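The bonds to make and break in `C#[C:8][CH:6](C)[CH2:4][C:3](C)=O>>C[CH:6]=[CH2:4].C#[C:8][C:3](C)=O`: C3-C8 to make, C3-C4 and C8-C6 to break, with C6-C4 gaining double-bond character. What is called its class here: steps of two public data sets, computed anew, whose bonds form, break and change in order between the same elements and in the same pattern as this one's. The reactant is one open chain, a methyl ketone with a terminal alkyne at its other end. Reading along the chain, the carbonyl carbon C3 carries its oxygen and a methyl group and is bonded to the methylene carbon C4. C4 carries two hydrogens and is bonded to C6. C6 carries one hydrogen and a methyl group, and it is bonded to C8. C8 is the inner carbon of the triple bond; the outer alkyne carbon carries one hydrogen and has no label. All four reacting atoms are carbon. The carbonyl oxygen, the triple bond and both methyl groups stay where they are drawn, and no hydrogen changes its carbon.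

The step splits one molecule into two. C3-C4 breaks, which cuts the chain between the carbonyl carbon and the methylene carbon. C8-C6 breaks, which detaches the alkyne from the carbon bearing the chain's methyl branch. C3-C8 forms, and C6-C4 rises to a double bond. One product is propene, whose double bond is the new one. The other is a ketone with the alkyne bonded straight to its carbonyl carbon C3. At the saddle point C3, C4, C6 and C8 form a ring of four atoms.

Electronic energies in the gas phase, barriers from the minimum at the reactant end of the path; both levels on geometries from B3LYP-D3(BJ)/def2-SVP. Between M06-2X/def2-TZVP and ωB97M-V/def2-TZVP this step's barrier moves by +0.1 kcal/mol: from 85.1 kcal/mol to 85.2 kcal/mol. Eight of ten of the 413 steps of its class computed alike show a move between -0.9 kcal/mol and +1.7 kcal/mol, with a median of +0.6 kcal/mol: this step lies inside that span. What to allow for on a next step of this class computed alike: 1.5 kcal/mol around the barrier at M06-2X/def2-TZVP with the class's median added, as in eight of ten or more of these steps. On this step itself 85.1 kcal/mol with the median added gives 85.7 kcal/mol, 0.5 kcal/mol from the 85.2 kcal/mol at ωB97M-V/def2-TZVP: within that allowance; with nothing added the two barriers lie 0.1 kcal/mol apart; this step is itself among the 413 steps counted.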